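`COC(=O)C1(C(=O)OC)C[CH:7]([S@:8](C)=[O:1])[CH2:3]1`

In the reactant, the sulfinyl group sits on C7, with S8 carrying a methyl group and O1. The neighbouring ring carbon C3 carries H3 and is bonded to the quaternary ring carbon that bears the two ester groups. The step as drawn is `COC(=O)C1(C(=O)OC)C[CH:7]([S@:8](C)=[O:1])[CH2:3]1>>COC(=O)C1(C(=O)OC)C[CH:7]=[CH:3]1.C[S:8][OH:1]`. As drawn, from left to right, this step is a sulfoxide syn elimination. Both sides of the step hold a four-membered ring. The H3-C3 bond and the C7-S8 bond break, the H3-O1 bond forms, S8-O1 drops to a single bond, and C3-C7 rises to a double bond.

The forecaster pictured one concerted cyclic transition state with O1 acting as an internal base. The forecaster reasoned that the ester groups should pull only slightly on the breaking carbon-hydrogen bond by induction. It expected no conjugation between those esters and the new alkene. It reasoned that the barrier should lie only slightly under that of a plain alkyl sulfoxide. It thought the cyclic transition state should demand considerable bond reorganisation at once. For the overall energy, the forecaster argued that the new pi bond should be worth less than the carbon-hydrogen bond lost. It expected the leaving fragment to be fairly high in energy, and it concluded that the step should be uphill in electronic energy.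

The level is ωB97M-V/def2-TZVP//B3LYP-D3(BJ)/def2-SVP in the gas phase, the energies are given in electronic energy and a barrier is counted from the reactant at its lowest located minimum, unless something else is named. This saddle point has a barrier of 39.7 kcal/mol at ωB97M-V/def2-TZVP//B3LYP-D3(BJ)/def2-SVP in the gas phase, in electronic energy, above the reactant at its lowest located minimum in the calculation. The blind forecast of 29.0 kcal/mol for the barrier in electronic energy above the reactant at its lowest located minimum at ωB97M-V/def2-TZVP//B3LYP-D3(BJ)/def2-SVP in the gas phase lies 10.7 kcal/mol under the calculated value.

Zero-point energy comes first, with a barrier of 35.2 kcal/mol at ωB97M-V/def2-TZVP//B3LYP-D3(BJ)/def2-SVP in the gas phase, in electronic energy with zero-point energy, above the reactant at its lowest located minimum. Enthalpy comes next, with a barrier of 35.4 kcal/mol at ωB97M-V/def2-TZVP//B3LYP-D3(BJ)/def2-SVP in the gas phase, in enthalpy, above the reactant at its lowest located minimum. Free energy then gives a barrier of 34.9 kcal/mol at ωB97M-V/def2-TZVP//B3LYP-D3(BJ)/def2-SVP in the gas phase, in free energy (harmonic, 1 atm), above the reactant at its lowest located minimum. The treatment of low modes after Grimme places each vibration's entropy between that of a harmonic oscillator and that of a free rotor, closer to the rotor the softer the vibration, while zero-point energy and enthalpy stay harmonic. This treatment gives a barrier of 34.9 kcal/mol at ωB97M-V/def2-TZVP//B3LYP-D3(BJ)/def2-SVP in the gas phase, in free energy (low modes after Grimme, 1 atm), above the reactant at its lowest located minimum. The standard state is the remaining setting, and the harmonic treatment has a barrier of 34.9 kcal/mol at ωB97M-V/def2-TZVP//B3LYP-D3(BJ)/def2-SVP in the gas phase, in free energy (harmonic, 1 M), above the reactant at its lowest located minimum. The treatment after Grimme has a barrier of 34.9 kcal/mol at ωB97M-V/def2-TZVP//B3LYP-D3(BJ)/def2-SVP in the gas phase, in free energy (low modes after Grimme, 1 M), above the reactant at its lowest located minimum.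

The calculation gives a reaction energy of 20.5 kcal/mol at ωB97M-V/def2-TZVP//B3LYP-D3(BJ)/def2-SVP in the gas phase, in electronic energy, between the minima at the two ends of the path. The same path has a reaction energy of 11.1 kcal/mol at B3LYP-D3(BJ)/def2-SVP in the gas phase, in electronic energy, between the minima at the two ends of the path. The step also has a reaction energy of 26.5 kcal/mol at ωB97M-V/def2-TZVP//B3LYP-D3(BJ)/def2-SVP in the gas phase, in electronic energy, between the separate, relaxed molecules of the two sides. On the reaction energy, the blind forecast of 12.0 kcal/mol for the reaction energy in electronic energy between the separate, relaxed molecules of the two sides at ωB97M-V/def2-TZVP//B3LYP-D3(BJ)/def2-SVP in the gas phase lies 14.5 kcal/mol under the calculated value.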